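`C[c:4]1[n:1][cH:7][cH:3][n:8][n:2]1.C[CH:9]=[CH2:11]`

C4 of the six-membered ring carries a methyl group and stands between the ring nitrogens N1 and N2. C3 carries a hydrogen and has N8 and C7 as its neighbours. On the alkene, C9 carries a methyl group and C11 is the methylene end.

The step as drawn is `C[c:4]1[n:1][cH:7][cH:3][n:8][n:2]1.C[CH:9]=[CH2:11]>>C[C@@:4]12[N:1]=[CH:7][C@@H:3]([N:8]=[N:2]1)[CH2:11][C@H:9]2C`. The step drawn here, read from left to right, is a Diels-Alder reaction of an azine with an alkene.

Which bonds change? Two bonds form, C4-C9 and C3-C11. C9-C11 drops to a single bond, while N2-N8 and N1-C7 each rise to a double bond.

Which of the two new bonds should come first? The forecaster reasoned that the methyl groups on C4 and C9 would hold that end back, so C3-C11 should form before C4-C9.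

Would the path run in one go? The forecaster reasoned that the methyl group of the alkene would donate weakly, so the path should run in a single stage through one transition state.

What would the climb cost, and where would its top lie? The forecaster argued that disrupting the ring with so plain an alkene would cost a great deal of energy. The ring should have to distort substantially before the new bonds could develop, so the transition state would lie late.

Now to the calculation. Unless something else is named, an energy here is an electronic energy at B3LYP-D3(BJ)/def2-SVP in the gas phase, and a barrier is counted from the complex of the two partners. Charges are IAO charges and bond orders are Wiberg bond orders in the IAO basis.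

The atoms to look at are C4 and C9 at one end, C3 and C11 at the other. 51% into the stretch of the path in which the bonds change, the electronic energy at B3LYP-D3(BJ)/def2-SVP in the gas phase stands at 22.9 kcal/mol above the complex of the two partners; C4-C9 is 2.23 Å long (bond order 0.34), C3-C11 is 2.08 Å long (0.42).

Where does the transition state lie? The transition state lies at 52% of the stretch of the path in which the bonds change.

How far have the bond changes come there? The blind forecast that the transition state would be late does not hold: judged by how far the bond changes have come at the transition state, 43% on average (under 40% early, over 60% late), the transition state is central; the per cent of the stretch says where it lies on the way, which is another measure.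

How high is the climb? The calculation gives a barrier of 25.1 kcal/mol in electronic energy above the complex of the two partners at ωB97M-V/def2-TZVP//B3LYP-D3(BJ)/def2-SVP in the gas phase. Beside it stands a barrier of 23.0 kcal/mol in electronic energy above the complex of the two partners at B3LYP-D3(BJ)/def2-SVP in the gas phase. The blind forecast of 28.0 kcal/mol for the barrier in electronic energy above the complex of the two partners at B3LYP-D3(BJ)/def2-SVP in the gas phase came out 5.0 kcal/mol too high.

On the sequence of the two new bonds, the blind forecast that C3-C11 would change before C4-C9 along the path has the numbers leaning in its favour: they put C3-C11 ahead, though not by enough on every measure for a firm call. The forecast that the path would run in one stage holds: the path has a single stage.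

Next the bonds to read are again C4-C9 and C3-C11. 73% into the stretch of the path in which the bonds change, the electronic energy at B3LYP-D3(BJ)/def2-SVP in the gas phase stands at 15.7 kcal/mol above the complex of the two partners; C4-C9 is 2.02 Å long (bond order 0.61), C3-C11 is 1.83 Å long (0.74). The point at 73% of that stretch is not the path's end: its energy stands 24.2 kcal/mol above the minimum at the product end of the path. The calculation finds a reaction energy in electronic energy between the minima at the two ends of the path at B3LYP-D3(BJ)/def2-SVP in the gas phase that comes to -8.5 kcal/mol. With the geometries unchanged, a better level, ωB97M-V/def2-TZVP, gives this step a reaction energy of -14.0 kcal/mol.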